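`c1ccc(-n2nncc2SC[C:1](c2ccco2)=[O:2])cc1.[RuH:6]<-1<-2<-3<-4<-56(<-[NH2:3]CC[N]6S(=O)(=O)c6ccc(cc6)C)<-[cH]6[c]5([cH]1[c]4([cH]2[c]36C)C)C`

Around Ru6 we find the hydride H6, the amine N3 with its hydrogen H3, a sulfonylated nitrogen and an aromatic ring, and facing them sits a ketone: `c1ccc(-n2nncc2SC[C:1](c2ccco2)=[O:2])cc1.[RuH:6]<-1<-2<-3<-4<-56(<-[NH2:3]CC[N]6S(=O)(=O)c6ccc(cc6)C)<-[cH]6[c]5([cH]1[c]4([cH]2[c]36C)C)C>>c1ccc(-n2nncc2SC[C@H:1](c2ccco2)[OH:2])cc1.[Ru:6]1<-2<-3<-4<-5<-6([NH:3]CC[N]1S(=O)(=O)c1ccc(cc1)C)<-[c]1([cH]2[c]3([cH]4[c]5(C)[cH]61)C)C`. Arrows in the drawing mark ligand atoms that lend electrons to the metal, and arrows from neighbouring carbons stand together for one side-on hold. The neural network potential OrbMol v2 provided the energies and coordinates. In the starting complex Ru6 bears mesitylene and a tosylated ethylenediamine. What happens here is the reduction of a carbonyl group by a ruthenium hydride and the amine bound beside it. In the ketone, C1 carries O2, a furan ring and a methylene group that leads through sulfur to a triazole ring bearing a phenyl ring. The two molecules form one complex at the start and at the end. This is a single step of the cycle, from a complex treated as formed. By the drawing, C1-H6 and O2-H3 form, and Ru6-H6 and N3-H3 break.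

Which face of the ketone meets the metal complex? The aromatic ring on C1 faces the ring ligand of Ru6, and the opposite arrangement was not computed. OrbMol v2 approximates ωB97M-V with def2-TZVPD. At the finish, C1 is a stereocentre bearing the furan ring, and Ru6 keeps both nitrogens and its ring ligand. Bond lengths at the start and the end are left out, as too few were checked.

Where do the moving atoms stand between those two points? At the top Ru6-H6 comes to 1.99 Å, and C1-H6 is 1.19 Å at the top. At the top N3-H3 is 1.14 Å, while O2-H3 measures 1.39 Å at the top. O2-C1 is 1.33 Å at the top, and Ru6-N3 is 2.09 Å at the top. The angle Ru6-H6-C1 measures 153° at the top, and the angle N3-H3-O2 measures 167° at the top. Do H6 and H3 travel in step? The hydride is across at the saddle point, and what remains is the move of the proton. A stop on the way, at an ion pair in which only the hydride has moved, is not ruled out by this method, and it would mean a second saddle point.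

What does the step cost us? The scale is gas-phase electronic energy, from the starting minimum; a small network trained on related steps at ωB97M-V/def2-TZVPD corrected the electronic energies. Our profile climbs through a 19.2 kcal/mol barrier. The barrier starts from one arrangement and conformer of the partners, and a lower one is not ruled out. Counted from the start, the final form is 8.1 kcal/mol higher, and from that end we read 11.1 kcal/mol for the reverse step. Zero-point energy is left out of the electronic energies, while a hydrogen moves in this step.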